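What becomes of these two molecules in this step, and what reaction energy does the step have?

Let's begin with the groups at the reacting atoms, as the drawing gives them: `C[CH:8]=[N+:3]=[N-:4].CCO[C:5]#[CH:1]>>CCO[C:5]1=[CH:1][C@@H:8](C)[N:3]=[N:4]1`. As drawn, from left to right, this step is a 1,3-dipolar cycloaddition of a diazo compound to an alkyne. On the left stands the diazo compound `C[CH:8]=[N+:3]=[N-:4]`, whose C8 bears a methyl group and a hydrogen; the formal plus charge sits on N3 and the formal minus charge on N4. Beside it stands the alkyne `CCO[C:5]#[CH:1]`, with an ethoxy group on C5 and a hydrogen on C1, the terminal carbon. On the right stands one molecule, `CCO[C:5]1=[CH:1][C@@H:8](C)[N:3]=[N:4]1`, with a ring of five atoms. Two bonds are new there: C8-C1 forms, joining the methyl-bearing carbon to the terminal alkyne carbon, and N4-C5 forms, joining the terminal nitrogen to the ethoxy-bearing carbon. No bond is gone entirely. C8-N3 drops to a single bond, and C1-C5, a triple bond on the left, drops to a double bond. The formal charges are absent on the right, and C8 is drawn there as a stereocentre.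

Both reaction energies are differences between the separate, relaxed molecules of the two sides, product side less reactant side; throughout this class two molecules become one; geometries, harmonic frequencies and energies are all computed at B3LYP-D3(BJ)/def2-SVP in the gas phase; free energies are for ideal gases at 298.15 K, each species at 1 atm. The electronic reaction energy of this step, -65.3 kcal/mol, becomes -46.6 kcal/mol in free energy: the correction amounts to +18.7 kcal/mol. Two molecules end as one, so free motion has turned into vibration: the entropy term alone comes to +15.2 kcal/mol; zero-point energy and thermal enthalpy make up the other +3.5 kcal/mol of the correction. Leaving the class aside and counting all 22,021 computed steps in which two molecules become one, none larger than 28 non-hydrogen atoms, the median correction is +18.1 kcal/mol, four in five from +16.1 kcal/mol to +19.7 kcal/mol; for a similar step of a class not counted here: add 18.1 kcal/mol to its electronic reaction energy; margin 2.0 kcal/mol. The margin is too narrow for some kinds of joining, though, whose correction is only about 15 kcal/mol. Set apart as this class, 479 counted steps show a median correction of +17.6 kcal/mol, with +15.8 kcal/mol to +19.3 kcal/mol for four in five; the step told here stands inside that range. To estimate the reaction energy in free energy of a further step of this class, add 17.6 kcal/mol to its electronic reaction energy and allow 1.8 kcal/mol, that range's farthest reach from its median; neither margin says how accurate a reaction energy is at this level: each measures the spread of the correction. Here the rule by the count of molecules yields -47.2 kcal/mol and the calculation -46.6 kcal/mol: a gap of 0.6 kcal/mol, inside that rule's margin of 2.0 kcal/mol. With the class known, -65.3 kcal/mol plus 17.6 kcal/mol comes to -47.7 kcal/mol, which leaves 1.1 kcal/mol to the computed -46.6 kcal/mol, inside the class's margin of 1.8 kcal/mol; here the coarser rule comes nearer.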